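`Fc1ccccc1[C:4]#[N+:8][S-:9].CS[C:6]#[C:1]C`

On C4 of `Fc1ccccc1[C:4]#[N+:8][S-:9]` sits a benzene ring that carries fluorine next to the point of attachment. C4 is joined to N8 by a triple bond, and N8 is joined to the terminal sulfur S9, with a formal positive charge on N8 and a formal negative charge on S9. In `C[C:1]#[C:6]SC` the triple bond joins C6, which bears a sulfur with a methyl group, to C1, which bears a methyl group. The step as drawn is `Fc1ccccc1[C:4]#[N+:8][S-:9].CS[C:6]#[C:1]C>>CS[c:6]1[s:9][n:8][c:4](-c2ccccc2F)[c:1]1C`.

As drawn, from left to right, this step is a 1,3-dipolar cycloaddition of a nitrile sulfide to an alkyne.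

Two bonds form, C4-C1 and S9-C6. The product `CS[c:6]1[s:9][n:8][c:4](-c2ccccc2F)[c:1]1C` has a five-membered ring with sulfur and nitrogen side by side. The drawn triple bonds C4-N8 and C1-C6 end up as bonds of that ring.

The saddle point and the minima on both sides were optimised at B3LYP-D3(BJ)/def2-SVP, and every other level named below is a single point on those structures. How high is the barrier at the level of the geometry? What do the other levels give for this saddle point and for the whole step? How far does each barrier stand from the first one?

Energies are given in electronic energy at B3LYP-D3(BJ)/def2-SVP in the gas phase, unless something else is named, and a barrier is counted from the separated molecules. The step has a barrier of 8.8 kcal/mol in electronic energy above the separated molecules at B3LYP-D3(BJ)/def2-SVP in the gas phase.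

What do the other levels give for the barrier? The single points begin with a barrier of 10.9 kcal/mol in electronic energy above the separated molecules at PBE0-D3(BJ)/def2-TZVP//B3LYP-D3(BJ)/def2-SVP in the gas phase. Three further levels carry the same functional name and differ in basis set. That series opens with a barrier of 13.0 kcal/mol in electronic energy above the separated molecules at ωB97X-D/def2-SVP//B3LYP-D3(BJ)/def2-SVP in the gas phase. Next in the series comes a barrier of 15.8 kcal/mol in electronic energy above the separated molecules at ωB97X-D/def2-TZVP//B3LYP-D3(BJ)/def2-SVP in the gas phase. The last basis set of the series brings a barrier of 15.0 kcal/mol in electronic energy above the separated molecules at ωB97X-D/6-311+G(d,p)//B3LYP-D3(BJ)/def2-SVP in the gas phase.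

Now the whole step, from the separate reactants to the product. The calculation gives a reaction energy of -78.0 kcal/mol in electronic energy between the separate, relaxed molecules of the two sides at B3LYP-D3(BJ)/def2-SVP in the gas phase. The first single point brings a reaction energy of -86.5 kcal/mol in electronic energy between the separate, relaxed molecules of the two sides at PBE0-D3(BJ)/def2-TZVP//B3LYP-D3(BJ)/def2-SVP in the gas phase. The series of three basis sets opens with a reaction energy of -83.7 kcal/mol in electronic energy between the separate, relaxed molecules of the two sides at ωB97X-D/def2-SVP//B3LYP-D3(BJ)/def2-SVP in the gas phase. Its next member has a reaction energy of -81.1 kcal/mol in electronic energy between the separate, relaxed molecules of the two sides at ωB97X-D/def2-TZVP//B3LYP-D3(BJ)/def2-SVP in the gas phase. Its last member has a reaction energy of -80.3 kcal/mol in electronic energy between the separate, relaxed molecules of the two sides at ωB97X-D/6-311+G(d,p)//B3LYP-D3(BJ)/def2-SVP in the gas phase.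

How far, then, does each barrier stand from the one at the level of the geometry? Going from B3LYP-D3(BJ)/def2-SVP to PBE0-D3(BJ)/def2-TZVP//B3LYP-D3(BJ)/def2-SVP, in electronic energy in the gas phase, raises the barrier, counted from the separated molecules, by 2.0 kcal/mol. Within the series, going from B3LYP-D3(BJ)/def2-SVP to ωB97X-D/def2-SVP//B3LYP-D3(BJ)/def2-SVP, in electronic energy in the gas phase, raises the barrier, counted from the separated molecules, by 4.1 kcal/mol. Next, going from B3LYP-D3(BJ)/def2-SVP to ωB97X-D/def2-TZVP//B3LYP-D3(BJ)/def2-SVP, in electronic energy in the gas phase, raises the barrier, counted from the separated molecules, by 6.9 kcal/mol. Last, going from B3LYP-D3(BJ)/def2-SVP to ωB97X-D/6-311+G(d,p)//B3LYP-D3(BJ)/def2-SVP, in electronic energy in the gas phase, raises the barrier, counted from the separated molecules, by 6.1 kcal/mol.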